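Which bonds have to be made and broken, and between which named atoms, can be read from the reaction as drawn: `FC(F)[CH2:3][OH:4].COC(=O)C[N:7]=[C:9](C)C>>FC(F)[CH:3]=[O:4].COC(=O)C[NH:7][CH:9](C)C`. The step drawn here, read from left to right, is an uncatalysed transfer of two hydrogens from an alcohol to an imine. The alcohol `[OH:4][CH2:3]C(F)F` is a primary alcohol: C3 bears O4, the hydrogen H3, a second hydrogen and a difluoromethyl group, and O4 bears H4. The imine `COC(=O)C[N:7]=[C:9](C)C` has its double bond between C9 and N7. C9 carries two methyl groups and no hydrogen. N7 carries no hydrogen either; its one further substituent is a methylene group, which joins it to the carbonyl carbon of a methyl ester. O4-H4 breaks and H4-N7 forms: H4 passes from the oxygen of the alcohol to the imine nitrogen. H3-C3 breaks and H3-C9 forms: H3 passes from one carbon to the other. C3-O4 rises to a double bond, and C9-N7 drops to a single bond. The products are the aldehyde `[O:4]=[CH:3]C(F)F`, in which C3 bears the carbonyl oxygen O4, one hydrogen and the difluoromethyl group, and the secondary amine `COC(=O)C[NH:7][CH:9](C)C`, in which N7 bears the former H4 and C9 bears the former H3 beside its two methyl groups. The two barriers are taken from the separated molecules; one level serves throughout, B3LYP-D3(BJ)/def2-SVP, for geometries and harmonic frequencies too; free energies are for ideal gases at 1 atm each, 298.15 K; in this class two molecules meet at the saddle point. To the electronic barrier are added the changes in zero-point energy and thermal enthalpy and the entropy term, which is minus the temperature times the change in entropy. The electronic barrier of this step, 15.5 kcal/mol, becomes 29.3 kcal/mol in free energy: the correction amounts to +13.8 kcal/mol. Two molecules become one unit at the saddle point, so free motion turns into vibration: the entropy term alone comes to +15.1 kcal/mol. 188 steps counted for the class: a median correction of +10.3 kcal/mol, four in five between +9.7 kcal/mol and +11.9 kcal/mol; this step's correction lies over that range. With only the electronic barrier of a further step in hand: add 10.3 kcal/mol, keep 1.6 kcal/mol as margin; at least four of five counted steps lay inside. On this step the rule predicts 25.8 kcal/mol, the calculation finds 29.3 kcal/mol, 3.5 kcal/mol away, outside the margin. This step's electronic barrier is better taken from ωB97M-V/def2-TZVP, which on the same geometries gives 28.1 kcal/mol.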